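How high is the barrier of this step, and does it have one number or several?

Let us start with the drawing, and then take the number apart: `CC(=O)c1ccc(C[S:7][O:6][CH2:1][C:9]#[CH:2])cc1>>CC(=O)c1ccc(C[S@@:7]([CH:2]=[C:9]=[CH2:1])=[O:6])cc1`. Read the left side atom by atom. S7 is bonded to a benzylic carbon, and that carbon stands on a benzene ring with an acetyl group in the para position. S7 has one further neighbour, O6. O6 is bonded to C1, a methylene carbon, and C1 is joined to C9. C9 is triple-bonded to C2, the terminal carbon, which carries one hydrogen. Now read the right side. The benzylic carbon and its ring are unchanged, and S7 is now bonded to O6, the benzylic carbon and C2. C2-S7 forms and C1-O6 breaks. C9 stands between C2 and C1 in a chain of two double bonds, and O6 is doubly bonded to S7. At the transition state the reacting atoms form a ring of five atoms: S7, O6, C1, C9 and C2.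

As drawn, from left to right, this step is a [2,3]-sigmatropic rearrangement of a propargylic sulfenate to an allenyl sulfoxide.

That leaves four questions. How high is the saddle point between these two structures? From where is it counted? What becomes of the number on the same geometries at other levels, and with a continuum solvent? And where does the step end?

One saddle point can carry several numbers, all of them correct, so we need a convention. Here it is: unless something else is named, an energy here is an electronic energy at ωB97M-V/def2-TZVP on geometries from B3LYP-D3(BJ)/def2-SVP in the gas phase, and a barrier is counted from the reactant at its lowest located minimum. This step has a barrier of 23.6 kcal/mol in electronic energy above the reactant at its lowest located minimum at ωB97M-V/def2-TZVP//B3LYP-D3(BJ)/def2-SVP in the gas phase.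

The path also has a minimum at its reactant end, which is a starting point of its own. From there the same saddle point has a barrier of 23.8 kcal/mol in electronic energy above the minimum at the reactant end of the path at ωB97M-V/def2-TZVP//B3LYP-D3(BJ)/def2-SVP in the gas phase.

Now keep the structures and change the level. On the geometries optimised at B3LYP-D3(BJ)/def2-SVP, the saddle point's and those of the minima on both sides, the barrier in electronic energy above the reactant at its lowest located minimum in the gas phase comes to 21.5 kcal/mol at B3LYP-D3(BJ)/def2-SVP, 23.7 kcal/mol at B3LYP/6-31G(d), 19.8 kcal/mol at B3LYP-D3(BJ)/6-31G(d) and 23.6 kcal/mol at ωB97M-V/def2-TZVP. Take the level of the geometries as the reference for the shifts. In electronic energy in the gas phase, the change from B3LYP-D3(BJ)/def2-SVP to B3LYP/6-31G(d)//B3LYP-D3(BJ)/def2-SVP raises the barrier, counted from the reactant at its lowest located minimum, by 2.2 kcal/mol. Beside that, in electronic energy in the gas phase, the change from B3LYP-D3(BJ)/def2-SVP to B3LYP-D3(BJ)/6-31G(d)//B3LYP-D3(BJ)/def2-SVP lowers the barrier, counted from the reactant at its lowest located minimum, by 1.7 kcal/mol.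

Last come the continuum solvents, each under two models. Going from the gas phase to a conductor-like polarizable continuum model of acetonitrile at B3LYP-D3(BJ)/def2-SVP, in electronic energy, moves the barrier, counted from the reactant at its lowest located minimum, by 0.1 kcal/mol, which counts as about the same, and going from the gas phase to the SMD (solvation model based on density) continuum model of acetonitrile at B3LYP-D3(BJ)/def2-SVP, in electronic energy, moves the barrier, counted from the reactant at its lowest located minimum, by 0.0 kcal/mol, which counts as about the same. The other solvent comes next. Going from the gas phase to a conductor-like polarizable continuum model of toluene at B3LYP-D3(BJ)/def2-SVP, in electronic energy, moves the barrier, counted from the reactant at its lowest located minimum, by 0.1 kcal/mol, which counts as about the same, and going from the gas phase to the SMD (solvation model based on density) continuum model of toluene at B3LYP-D3(BJ)/def2-SVP, in electronic energy, moves the barrier, counted from the reactant at its lowest located minimum, by 0.2 kcal/mol, which counts as about the same.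

Where does the step lead? The step has a reaction energy of 1.7 kcal/mol in electronic energy between the minima at the two ends of the path at B3LYP-D3(BJ)/def2-SVP in the gas phase. It has a reaction energy of -5.0 kcal/mol in electronic energy between the minima at the two ends of the path at ωB97M-V/def2-TZVP//B3LYP-D3(BJ)/def2-SVP in the gas phase.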